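In `FC(F)(F)[C:1]1=[C:6](Cc2ccccc2)[C:4](=[O:9])[C:8](=[O:3])[O:7]1>>[O+:3]#[C-:8].FC(F)(F)[C:1](=[O:7])[C:6](Cc1ccccc1)=[C:4]=[O:9]`, the bonds to be broken are O7-C8 and C8-C4. As drawn, from left to right, this step is a loss of carbon monoxide from a furan-2,3-dione to an alpha-oxoketene.

What is the starting molecule? `[O:3]=[C:8]1[O:7][C:1](C(F)(F)F)=[C:6](Cc2ccccc2)[C:4]1=[O:9]` is a five-membered ring of C1, C6, C4, C8 and O7. O7 is the one ring oxygen, joined to C1 and to C8. C1 and C6 share the one carbon-carbon double bond of the ring. C4 and C8 are neighbouring carbonyl carbons: C4 bears O9 and C8 bears O3.

What sits on the ring carbons? C1 bears the trifluoromethyl group. C6 bears the benzyl group, attached through its methylene carbon. C4 is bonded to C6, C8 and O9, and C8 is bonded to C4, O7 and O3, so these two carbons carry no substituent beyond the ring and their oxygens. No bond within the trifluoromethyl or benzyl group stands among the bonds that change.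

Which atoms leave the ring? C8 is held in the ring by two single bonds, O7-C8 and C8-C4. Both break in the same step, so C8 and O3 leave as one unit, and the ring opens.

What becomes of the bonds that remain? O7-C1 rises to a double bond. C6-C1 drops to a single bond. C4-C6 rises to a double bond. C8-O3 rises to a triple bond.

What does the reaction make? `[C-:8]#[O+:3]` is the carbon monoxide, with a formal negative charge on C8 and a formal positive charge on O3. `[O:9]=[C:4]=[C:6](Cc1ccccc1)[C:1](=[O:7])C(F)(F)F` is an open chain with no ring among its reacting atoms: C1 is now a ketone carbon bearing O7 and the trifluoromethyl group, and C6 bears the benzyl group and the ketene unit of C4 and O9.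

Counted from the reactant at its lowest located minimum; in this class one molecule passes through the saddle point; all at B3LYP-D3(BJ)/def2-SVP, geometries and harmonic frequencies too, as an ideal gas at 298.15 K and 1 atm. The Gibbs free energy of activation is the electronic barrier plus the changes in zero-point energy and thermal enthalpy, plus the entropy term, which is minus the temperature times the change in entropy. A correction of -4.5 kcal/mol leads from 30.1 kcal/mol in electronic energy to 25.6 kcal/mol in free energy. By itself the entropy term is -2.4 kcal/mol: on one molecule's way to the saddle point, translation and nearly all rotation stay as they were. Over 313 counted reactions of the class: a median of -4.0 kcal/mol, -4.5 kcal/mol to -3.2 kcal/mol for four in five; here it lies at the lower end of that range. Taking 4.0 kcal/mol off the electronic barrier of each of these reactions gave the one in free energy to within 0.8 kcal/mol in at least four cases in five: the margin to keep. Here: 26.1 kcal/mol with the median correction, 25.6 kcal/mol by the calculation: 0.5 kcal/mol apart, inside the margin.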